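`CO/[CH:2]=[CH:3]/[CH:1]=[CH2:5].O=C1C=CC(=O)[CH:6]=[C:8]1Cl>>CO[C@H:2]1[CH:3]=[CH:1][CH2:5][C@:8]2(Cl)C(=O)C=CC(=O)[C@H:6]12`

`C/[CH:2]=[CH:3]/[CH:1]=[CH2:5].O=C1C=CC(=O)[CH:6]=[C:8]1Cl>>C[C@@H:2]1[CH:3]=[CH:1][CH2:5][C@@:8]2(Cl)C(=O)C=CC(=O)[C@@H:6]12`

Read from left to right, both reactions drawn here are of one class: each is a Diels-Alder reaction.

Both reactions start from the same dienophile, a quinone: a six-membered ring with two carbonyl groups, a chlorine on C8 and a hydrogen on C6, the two carbons of the ring double bond that reacts. Both use the same four-carbon diene chain too, running from the methylene end C5 through C1 and C3 to C2. In each reaction, two new bonds form: C5-C8 forms between the methylene end and the carbon that bears chlorine, and C2-C6 forms between the other end of the diene and the ring carbon next to it. No bond breaks outright. C5-C1 drops to a single bond, C3-C2 drops to a single bond, C8-C6 drops to a single bond, and C1-C3 rises to a double bond.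

The methoxy member has a methoxy group on C2, attached through its oxygen, and the methyl member has a methyl group on that same carbon. That is the one change between the two reactions, and it stands directly on a reacting atom, one that gains a bond.

Each product has two fused six-membered rings. The new ring runs through C5, C1, C3, C2, C6 and C8, and it shares one edge with the quinone ring, which keeps both carbonyl groups and its other double bond. C8 still carries the chlorine, and C2 carries the methoxy group in the product of the methoxy member and the methyl group in the product of the methyl member.

Both levels use one set of geometries, optimised at B3LYP-D3(BJ)/def2-SVP; a gap is called only where it is larger than 1.0 kcal/mol; the kind of energy and the medium stay the same throughout: electronic energy, in the gas phase; for either member a barrier is the height above the separated molecules. The members are compared by their exo transition states, and the endo ones are left out.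

At M06-2X/def2-TZVP the barrier is 16.6 kcal/mol for the methoxy member and 15.5 kcal/mol for the methyl member: the methyl member has the lower barrier, by 1.1 kcal/mol.

At ωB97M-V/def2-TZVP one finds a barrier of 16.7 kcal/mol for the methoxy member and of 15.9 kcal/mol for the methyl member, a gap of 0.8 kcal/mol: too close to call.

Going from M06-2X/def2-TZVP to ωB97M-V/def2-TZVP, the barrier of the methoxy member moves by +0.1 kcal/mol, that of the methyl member by +0.4 kcal/mol; the gap, the methyl member's barrier less the methoxy member's, goes from -1.1 kcal/mol to -0.8 kcal/mol: a move of 0.3 kcal/mol.

Taking the counted pairs of the class together, 3,577 pairs of 3,821 reactions, a gap moves by 0.2 kcal/mol in the median where a barrier moves by 0.8 kcal/mol (sizes alone), and by 0.3 kcal/mol or less in eight pairs of ten; 1,957 of the pairs have a gap that is called at M06-2X/def2-TZVP: at ωB97M-V/def2-TZVP the order is kept in 1,832 of these, turned round in none and too close to call in 125; this pair is one of those counted.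

With a further pair of the class in view, the estimate of the gap at ωB97M-V/def2-TZVP is the gap at M06-2X/def2-TZVP, to within 0.3 kcal/mol in eight cases of ten; the barriers themselves move at least twice as far: 0.8 kcal/mol in the median against 0.2 kcal/mol; how true either level is lies outside these numbers.

This pair's own move of the gap, 0.3 kcal/mol, lies within the 0.3 kcal/mol that covers eight cases of ten; the pair's order, called at M06-2X/def2-TZVP, comes too close to call at ωB97M-V/def2-TZVP.

How often such an estimate holds was counted on some computed cases of the class; for further cases it may hold less often.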